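How far along its path does the saddle point of this step lie, how does that go with the reaction energy, and where does the step stand among its like?

At the reactant end of the path, before any bond has started to change, stand the nitrile oxide `C=C[C:3]#[N+:4][O-:6]` and the ketone `C[C:7](c1ncco1)=[O:9]`. The change as drawn is `C=C[C:3]#[N+:4][O-:6].C[C:7](c1ncco1)=[O:9]>>C=C[C:3]1=[N:4][O:6][C@@:7](C)(c2ncco2)[O:9]1`. As drawn, from left to right, this step is a 1,3-dipolar cycloaddition of a nitrile oxide to a carbonyl group.

In the nitrile oxide, C3 is triply bonded to N4. N4 carries a formal positive charge, and O6, singly bonded to N4, carries a formal negative charge. A vinyl group is attached to C3, which places a carbon-carbon double bond directly next to that reacting carbon. In the ketone, C7 is doubly bonded to O9 and carries two further groups, a methyl group and an oxazole ring. That ring has five members, among them one nitrogen and one oxygen, and it is attached to C7 through the ring carbon that lies between those two atoms. The carbonyl carbon therefore bears a ring carbon on one side and a methyl carbon on the other.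

Two bonds form. C3-O9 joins the carbon of the nitrile oxide to the carbonyl oxygen, and O6-C7 joins the oxygen of the nitrile oxide to the carbonyl carbon. C3-N4 drops from a triple to a double bond, and O9-C7 drops to a single bond. N4-O6 is drawn as a single bond on both sides of the reaction. The vinyl group, the methyl group and the oxazole ring are drawn unchanged.

The product is `C=C[C:3]1=[N:4][O:6][C@@:7](C)(c2ncco2)[O:9]1`. Its new ring has five members: C3, N4, O6, C7 and O9. The formal charges on N4 and O6 are gone from the drawing. C3 now carries the vinyl group, a double bond to N4 and a single bond to O9. C7 now carries four single bonds, to O6, O9, the methyl group and the oxazole ring, and it is drawn as a stereocentre.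

Between these two ends lies the saddle point, where the reacting atoms form a ring of five atoms. The two forming bonds, C3-O9 and O6-C7, are the measure of its place on the path.

How far a bond has come means the share that it has made of its change in Wiberg bond order between the path's two ends; energies are electronic, at B3LYP-D3(BJ)/def2-SVP, in the gas phase, counted from the complex of the two partners. The barrier comes to 18.1 kcal/mol, the reaction energy to -19.9 kcal/mol. The saddle point in numbers: C3-O9 1.92 Å (bond order 0.34) and O6-C7 2.20 Å (bond order 0.25). On the mean the two forming bonds have come 30% of their way at the saddle point; the 50 steps of its class computed alike show a median of 30%, eight of ten between 27% and 31%: this step lies at that median. Of these steps the half with a reaction energy of -28.4 kcal/mol or under has its saddle points at a median of 29%, the other half at 31%: in this class the bonds have come less far at the saddle points of the more downhill steps; this step is of the less downhill half. Three classes computed alike, in the order of their median reaction energies, each with that median and with the median of how far the bonds have come at its saddle points: 88 steps of the kind an allylboration of an aldehyde: -35.9 kcal/mol, 38%; this step's own class, 50 steps: -28.4 kcal/mol, 30%; 344 steps of the kind a [1,7]-sigmatropic hydrogen shift: -0.8 kcal/mol, 50%. Eight of ten or more of the steps of this step's class keep within 3 points of its median; allow for as much on a next step of the class; less far the more downhill that next step is. With the geometries unchanged, a better level, ωB97M-V/def2-TZVP, gives this step a reaction energy of -31.1 kcal/mol. At ωB97M-V/def2-TZVP the median reaction energy for this step's class would be about -38 kcal/mol in place of -28.4 kcal/mol.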